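`Cc1cccc([C:4]#[N+:6][S-:5])c1.CS[C:1]#[CH:7]>>CS[c:1]1[s:5][n:6][c:4](-c2cccc(C)c2)[cH:7]1`

`Cc1cccc([C:4]#[N+:6][S-:5])c1.Cl[C:1]#[CH:7]>>Cc1cccc(-[c:4]2[n:6][s:5][c:1](Cl)[cH:7]2)c1`

Each of the two reactions drawn here, read from left to right, is a 1,3-dipolar cycloaddition of a nitrile sulfide to an alkyne.

The one change between the two structures sits on the alkyne: the methylthio member carries a methylthio group on C1, and the chloro member carries a chlorine atom there. Everything else is drawn alike. The other partner in both members is the same nitrile sulfide: C4 is triply bonded to N6, S5 hangs on N6, and the drawing puts a positive charge on N6 and a negative charge on S5. C4 also bears a phenyl ring with a methyl group in the meta position. Each alkyne is terminal, with a hydrogen on C7. Two bonds form in each member: C4-C7 joins the nitrile carbon to the hydrogen-bearing alkyne carbon, and S5-C1 joins the sulfur to the substituted alkyne carbon. No bond breaks. C4-N6 and C7-C1, each drawn triple in the starting molecules, stay in place as ring bonds. The changed group stands directly on C1, an atom that gains a new bond, and one atom away from C7. Each product is a five-membered isothiazole ring. Round the ring run S5, N6, C4, C7 and C1; C4 keeps the methylphenyl group, C7 its hydrogen, and C1 the changed group.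

Gaps of 1.0 kcal/mol or less are left uncalled; each structure is optimised at B3LYP-D3(BJ)/def2-SVP, and the harmonic frequencies are computed on it at the same level; every barrier below is computed at B3LYP-D3(BJ)/def2-SVP in the gas phase; either member's barrier starts from the separated molecules; 298.15 K and 1 atm, ideal gas, are the conditions of the free energies; the free energy, unlike the electronic energy, counts that two separate molecules give up free motion to reach one saddle point.

For the methylthio member the barrier in electronic energy is 5.5 kcal/mol, for the chloro member it is 8.5 kcal/mol; between the two lies a gap of 3.0 kcal/mol, the methylthio member being the lower.

In free energy the calculation gives 17.5 kcal/mol for the methylthio member and 19.6 kcal/mol for the chloro member; the gap is 2.1 kcal/mol, and the lower barrier is the methylthio member's.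

The change from electronic energy to free energy moves the methylthio member's barrier by +12.0 kcal/mol and the chloro member's by +11.1 kcal/mol; with its sign, as the chloro member's barrier less the methylthio member's, the gap reads +3.0 kcal/mol and then +2.1 kcal/mol: a move of 0.9 kcal/mol.

Over 343 counted pairs, made of 273 reactions of this class, by size, the median move is 11.8 kcal/mol for a barrier and 0.4 kcal/mol for a gap, and eight gaps of ten move by 1.0 kcal/mol or less; among the 116 pairs with a called gap in electronic energy the order is the same in free energy for 84, the other way round for none and too close to call for 32; the count takes in this pair too.

For a further pair of this class, take the gap in electronic energy as the estimate of the gap in free energy, usually to within 1.0 kcal/mol; the barriers themselves move at least twice as far: 11.8 kcal/mol in the median against 0.4 kcal/mol; these numbers are on the change of the kind of energy alone, not on how true the harmonic treatment is.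

This pair's gap moves by 0.9 kcal/mol, within the allowance of 1.0 kcal/mol; the pair's order holds: the methylthio member has the lower barrier in electronic energy and in free energy.

How often such an estimate holds was counted on some computed cases of the class; for further cases it may hold less often.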